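`N[C:8](=[CH2:1])[C:3](N)=[CH2:7]`

Four carbon atoms, C1, C8, C3 and C7, make up the ring of reacting atoms at the saddle point of this step. In the reactant `N[C:8](=[CH2:1])[C:3](N)=[CH2:7]` they stand as an open chain. C1 is a methylene end doubly bonded to C8, C7 is a methylene end doubly bonded to C3, and a single bond joins C8 to C3. Each of the two inner carbons also carries an amino group, and neither nitrogen takes part in any change of bonding.

The product `N[C:8]1=[C:3](N)[CH2:7][CH2:1]1` is a cyclobutene with the two amino groups on its double bond. Reading from one drawing to the other gives the whole list of changes. C7-C1 forms between the two methylene ends, so the chain closes. C3-C7 drops to a single bond, and so does C8-C1. C3-C8 rises to a double bond. One bond is made, none is broken, and the two double bonds of the chain are exchanged for one double bond in the ring.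

The drawings say nothing about the cost of bringing C7 and C1 into bonding distance while both double bonds are given up. How high is the barrier for this closure? Where does the cyclobutene lie in energy against the open chain? And how far does the answer depend on the level at which the energy is evaluated? The saddle point and the minima on either side of it were optimised at B3LYP-D3(BJ)/def2-SVP, and every other level enters as a single point on those geometries. As for the convention, what follows is electronic energy at B3LYP-D3(BJ)/def2-SVP in the gas phase wherever nothing else is named, with each barrier counted from the minimum at the reactant end of the path.

For the closure the calculation finds a 43.6 kcal/mol barrier in electronic energy above the minimum at the reactant end of the path at B3LYP-D3(BJ)/def2-SVP in the gas phase. The ring product is reached with an 11.6 kcal/mol reaction energy in electronic energy between the minima at the two ends of the path at B3LYP-D3(BJ)/def2-SVP in the gas phase.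

The level taken next carries the same name apart from the dispersion term. On the same geometries it gives a 43.3 kcal/mol barrier in electronic energy above the minimum at the reactant end of the path at B3LYP/def2-SVP//B3LYP-D3(BJ)/def2-SVP in the gas phase, with a 10.7 kcal/mol reaction energy in electronic energy between the minima at the two ends of the path at B3LYP/def2-SVP//B3LYP-D3(BJ)/def2-SVP in the gas phase. Set against the geometry's own level, in electronic energy in the gas phase, the change from B3LYP-D3(BJ)/def2-SVP to B3LYP/def2-SVP//B3LYP-D3(BJ)/def2-SVP moves the barrier, counted from the minimum at the reactant end of the path, by 0.3 kcal/mol, which counts as about the same.

The two remaining levels share a basis set of their own. One of them yields a 45.5 kcal/mol barrier in electronic energy above the minimum at the reactant end of the path at M06-2X/def2-TZVP//B3LYP-D3(BJ)/def2-SVP in the gas phase. Its value for the product side is a 10.7 kcal/mol reaction energy in electronic energy between the minima at the two ends of the path at M06-2X/def2-TZVP//B3LYP-D3(BJ)/def2-SVP in the gas phase. Here, in electronic energy in the gas phase, the change from B3LYP-D3(BJ)/def2-SVP to M06-2X/def2-TZVP//B3LYP-D3(BJ)/def2-SVP raises the barrier, counted from the minimum at the reactant end of the path, by 1.9 kcal/mol.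

The other yields a 44.3 kcal/mol barrier in electronic energy above the minimum at the reactant end of the path at ωB97M-V/def2-TZVP//B3LYP-D3(BJ)/def2-SVP in the gas phase. The closure to the cyclobutene comes with a 9.7 kcal/mol reaction energy in electronic energy between the minima at the two ends of the path at ωB97M-V/def2-TZVP//B3LYP-D3(BJ)/def2-SVP in the gas phase. For this level, in electronic energy in the gas phase, the change from B3LYP-D3(BJ)/def2-SVP to ωB97M-V/def2-TZVP//B3LYP-D3(BJ)/def2-SVP moves the barrier, counted from the minimum at the reactant end of the path, by 0.7 kcal/mol, which counts as about the same.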